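In `CC(=O)/[CH:8]=[N+:2](/C)[O-:4].CC(=O)O[CH:7]=[CH2:6]>>CC(=O)O[C@@H:7]1[O:4][N:2](C)[C@@H:8](C(C)=O)[CH2:6]1` the bonds to be made are C8-C6 and O4-C7, and none is drawn as broken. As drawn, from left to right, this step is a 1,3-dipolar cycloaddition of a nitrone to an alkene.

The nitrone carries a carbon-nitrogen double bond between C8 and N2. C8 bears one hydrogen and an acetyl group, with the ketone carbon joined straight to C8. N2 bears a methyl group and O4; as drawn, N2 has the formal positive charge and O4 the formal negative charge. The alkene is vinyl acetate. C6 is its bare methylene end, with two hydrogens, and C7 bears one hydrogen and the single-bonded oxygen of the acetate ester.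

The labels pair the ends of the two molecules: C8 of the nitrone links to C6 of the alkene, and O4 of the nitrone links to C7. C8-N2 drops to a single bond, and C6-C7 drops to a single bond. N2-O4 is drawn single on both sides of the arrow. The ketone carbonyl and the ester group stand unchanged on both sides as well.

The product is a saturated five-membered ring running O4, N2, C8, C6, C7, with no formal charges left and with stereocentres at C7 and C8, which keep the acetate oxygen and the acetyl group. The calculated transition state is endo, with the ketone carbonyl s-trans to the C8-N2 double bond, and at that saddle point the reacting atoms form a ring of five atoms.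

On geometries from B3LYP-D3(BJ)/def2-SVP throughout: electronic energies in the gas phase, with barriers from the separated molecules. The barrier of this step: 17.2 kcal/mol at M06-2X/def2-TZVP; 16.3 kcal/mol at ωB97M-V/def2-TZVP; the move, -0.9 kcal/mol. Eight of ten of the 299 steps of its class computed alike show a move between -1.3 kcal/mol and -0.2 kcal/mol, with a median of -0.7 kcal/mol: this step lies inside that span. The barrier at M06-2X/def2-TZVP with the class's median added came within 0.6 kcal/mol of the barrier at ωB97M-V/def2-TZVP in eight of ten or more of these steps: allow for as much on a next step of the class. For this step the sum is 16.5 kcal/mol and the barrier at ωB97M-V/def2-TZVP 16.3 kcal/mol: 0.2 kcal/mol apart, within the allowance.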